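Start at the reactant end of the path and take nothing on trust except the drawing: `CC(=O)/[CH:1]=[N+:8](\C)[CH2-:7].NC(=O)[CH:6]=[CH2:2]>>CC(=O)[C@@H:1]1[N:8](C)[CH2:7][CH2:2][C@@H:6]1C(N)=O`. The step drawn here, read from left to right, is a 1,3-dipolar cycloaddition of an azomethine ylide to an alkene.

Read the left side atom by atom. It holds two separate molecules. In one of them, N8 carries a positive charge, a methyl group and a double bond to C1. C7 is a methylene end with a negative charge, joined to N8, and C1 bears an acetyl group. In the other molecule, C2 is the methylene end of the double bond C6-C2, and C6 bears a carbamoyl group. The right side holds a five-membered ring with one nitrogen in it. Two bonds form, C1-C6 and C7-C2, and C6-C2 and C1-N8 each drop to a single bond. The acetyl group stays on C1 and the carbamoyl group stays on C6, so these two groups stand on neighbouring ring atoms. The methyl group stays on N8. The transition state treated here has the endo shape, with carbamoyl as the reference group.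

A sceptic fixes the terms of the account at the outset. Here the level is B3LYP-D3(BJ)/def2-SVP in the gas phase, energies are told in electronic energy and a barrier is measured from the complex of the two partners, save where something else is named, and by bond order is meant the Wiberg bond order in the IAO basis.

Where on the path does the transition state lie? The transition state lies at 33% of the stretch of the path in which the bonds change. And how far have the bond changes come at that place? Judged by how far the bond changes have come at the transition state, 26% on average (under 40% early, over 60% late), the transition state is early; the per cent of the stretch says where it lies on the way, which is another measure.

How high does that transition state stand? The calculation gives a barrier of 4.1 kcal/mol above the complex of the two partners, in electronic energy at B3LYP-D3(BJ)/def2-SVP in the gas phase. Beside it stands a barrier of 6.4 kcal/mol above the complex of the two partners, in electronic energy at ωB97M-V/def2-TZVP//B3LYP-D3(BJ)/def2-SVP in the gas phase.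

At the transition state, how far apart are C1 and C6, and how far apart are C7 and C2? The point at 33% of the stretch of the path in which the bonds change has an electronic energy at B3LYP-D3(BJ)/def2-SVP in the gas phase of 4.1 kcal/mol above the complex of the two partners, with 2.61 Å for C1-C6 (bond order 0.18), 2.22 Å for C7-C2 (0.35).

Do C1-C6 and C7-C2 change in step, or one after the other? Along the path C1-C6 lags behind C7-C2. At what place on the stretch does each of these two bonds reach the midpoint of its change? C7-C2 has made half of its change by 42% of the stretch of the path in which the bonds change, and C1-C6 has made half of its change by 68% of that stretch.

Now take C1-C6 and C7-C2 once more, at the far side of the stretch, and check both distances: the point at 99% of the stretch of the path in which the bonds change has an electronic energy at B3LYP-D3(BJ)/def2-SVP in the gas phase of 27.9 kcal/mol below the complex of the two partners, with 1.77 Å for C1-C6 (bond order 0.81), 1.56 Å for C7-C2 (0.97).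

The point at 99% of that stretch is not the path's end: its energy stands 6.1 kcal/mol above the minimum at the product end of the path. For the whole step the calculation finds a reaction energy that comes to -34.0 kcal/mol between the minima at the two ends of the path, in electronic energy at B3LYP-D3(BJ)/def2-SVP in the gas phase. For steps of this kind the more reliable ωB97M-V/def2-TZVP puts the reaction energy about 9 kcal/mol lower than B3LYP-D3(BJ)/def2-SVP does, which would make it about -43 kcal/mol for this step.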